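At the reactant end of the path, before any bond has started to change, there is one molecule, a sulfoxide, and the reaction leads from it to two: `C[S@@:4](=[O:3])[CH2:7][CH:6]1CCCC1>>C[S:4][OH:3].C1CC[C:6](=[CH2:7])C1`. The step drawn here, read from left to right, is a sulfoxide syn elimination.

S4 is the sulfoxide sulfur. As drawn, it holds three groups: a methyl group, the doubly bonded oxygen O3 and the methylene carbon C7, and the drawing fixes its configuration. C7 carries two hydrogens and links S4 to C6. The molecule contains one saturated ring of five carbons, and the chain to sulfur is the only substituent on that ring. C6 is the ring carbon that bears this chain. It is a tertiary carbon, bonded to C7, to two ring methylene carbons and to one hydrogen, H6. Sulfur and H6 therefore stand on neighbouring carbons: S4 on C7, H6 on C6.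

One new bond forms in this step: H6-O3, between the hydrogen on C6 and the oxygen on sulfur. Two bonds break: H6-C6 and C7-S4. Each of the two carbons thus loses one neighbour, and C6-C7 rises to a double bond, while S4-O3 drops to a single bond. All five changes lie within the five atoms O3, S4, C7, C6 and H6. The methyl group on S4 stays in place, C7 keeps its two hydrogens, and the ring keeps all its carbons.

Two neutral molecules stand on the right of the arrow. One is methanesulfenic acid, `C[S:4][OH:3]`, in which S4 holds the methyl group and O3, and O3 now carries the former H6. The other is methylenecyclopentane, `[CH2:7]=[C:6]1CCCC1`, in which the ring carbon C6 is doubly bonded to the terminal methylene carbon C7.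

How far a bond has come means the share that it has made of its change in Wiberg bond order between the path's two ends; energies are electronic, at B3LYP-D3(BJ)/def2-SVP, in the gas phase, counted from the minimum at the reactant end of the path. 23.4 kcal/mol up to the saddle point, -0.3 kcal/mol from end to end of the path. The saddle point has H6-O3 at 1.30 Å (bond order 0.40), H6-C6 at 1.31 Å (bond order 0.47) and C7-S4 at 2.42 Å (bond order 0.41). The 34 steps of its class, computed alike, have a median of 50% for how far the three forming and breaking bonds have come at the saddle point, and eight of ten lie between 49% and 52%; here it is 50% on the mean: this step lies at that median. Halved at the median of their reaction energies, +1.1 kcal/mol, these steps show a median of 50% at the saddle points of the half with the lower reaction energies and of 51% in the other half: within a point of each other: in this class the two halves do not part; this step is of the half with the lower reaction energies. Three classes, computed alike and ordered by their median reaction energies, each with that median and, behind it, the median of how far the bonds have come at its saddle points: a 1,3-dipolar cycloaddition of an azomethine imine to an alkyne, 57 steps: -58.7 kcal/mol, 24%; a [3,3]-sigmatropic rearrangement of an allylic cyanate or thiocyanate to an isocyanate or isothiocyanate, 162 steps: -29.8 kcal/mol, 38%; this step's class, 34 steps: +1.1 kcal/mol, 50%. In this step's class the bonds have come within 2 points of the class's median in eight of ten or more of the steps: so much to allow for on a next step of the class. Oxidised sulfur needs a larger basis than def2-SVP. B3LYP-D3(BJ)/def2-SVP puts this step's barrier too low: on the same geometries ωB97M-V/def2-TZVP gives 35.7 kcal/mol. For steps of this kind ωB97M-V/def2-TZVP puts the reaction energy about 9 kcal/mol higher than B3LYP-D3(BJ)/def2-SVP does, which would make it about +9 kcal/mol for this step. In electronic energy the step is therefore uphill, not downhill. At ωB97M-V/def2-TZVP the median reaction energy for this step's class would be about +10 kcal/mol in place of +1.1 kcal/mol.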